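Start with what the drawing itself shows, before trusting anything else: `F/[CH:4]=[CH:7]/[CH:2]=[CH2:3].C[C:8](C=O)=[CH2:6]>>C[C@:8]1(C=O)[CH2:3][CH:2]=[CH:7][C@H:4](F)[CH2:6]1`. C4 carries the fluorine at one end of the four-carbon chain, and C3 at the other end is a bare methylene. On the other molecule, C8 carries a methyl group and a formyl group, and C6 beside it is a bare methylene. As drawn, from left to right, this step is a Diels-Alder reaction. The new bonds are C3-C8 and C4-C6, which close a six-membered ring, and C2-C7 rises to a double bond, while C2-C3, C4-C7 and C6-C8 drop from double to single bonds. The transition state in question is exo, with the formyl group s-cis to the reacting C6-C8 double bond.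

What could be inferred from this alone? The forecaster reasoned that joining C4 to C6 would give a poor electronic match. It reasoned that the methyl group on C8 would make the closure of C3-C8 harder. The forecaster judged that trading two carbon-carbon pi bonds for two sigma bonds would make the step strongly downhill. It expected the fluorine and the quaternary C8 to trim that a little.

How high is the climb, then, and measured from what? A number means nothing until that second question is settled. What follows is electronic energy at ωB97M-V/def2-TZVP on geometries from B3LYP-D3(BJ)/def2-SVP in the gas phase, with each barrier counted from the separated molecules, wherever nothing else is named. The climb comes out as a barrier of 20.1 kcal/mol at ωB97M-V/def2-TZVP//B3LYP-D3(BJ)/def2-SVP in the gas phase, in electronic energy, above the separated molecules. The blind forecast of 24.5 kcal/mol for the barrier in electronic energy above the separated molecules at ωB97M-V/def2-TZVP//B3LYP-D3(BJ)/def2-SVP in the gas phase was 4.4 kcal/mol too high.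

Is the separated pair the only sensible reference? The two partners also form a complex, and that minimum yields a barrier of 19.1 kcal/mol at ωB97M-V/def2-TZVP//B3LYP-D3(BJ)/def2-SVP in the gas phase, in electronic energy, above the complex of the two partners. What does the choice of zero do on the geometry's own method? The barrier in electronic energy at B3LYP-D3(BJ)/def2-SVP in the gas phase counted from the complex of the two partners and that counted from the separated molecules lie 0.8 kcal/mol apart, which counts as about the same. Keep basis-set superposition in mind: with a double-zeta basis, partners that sit close use each other's basis functions, so the complex and the saddle point both come out a few kcal/mol too low relative to the separated molecules.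

Next, what does the method contribute when the structures stay fixed? Level after level on the same structures (the saddle point and the minima on both sides, from B3LYP-D3(BJ)/def2-SVP), the barrier in electronic energy above the separated molecules in the gas phase reads 13.1 kcal/mol at B3LYP-D3(BJ)/def2-SVP, 12.5 kcal/mol at B3LYP-D3(BJ)/6-31G(d), 19.0 kcal/mol at M06-2X/def2-TZVP, 17.1 kcal/mol at ωB97X-D/def2-SVP and 20.1 kcal/mol at ωB97M-V/def2-TZVP. Each move away from the geometry's own method can be checked singly. In electronic energy in the gas phase, the change from B3LYP-D3(BJ)/def2-SVP to M06-2X/def2-TZVP//B3LYP-D3(BJ)/def2-SVP raises the barrier, counted from the separated molecules, by 5.9 kcal/mol. In electronic energy in the gas phase, the change from B3LYP-D3(BJ)/def2-SVP to ωB97X-D/def2-SVP//B3LYP-D3(BJ)/def2-SVP raises the barrier, counted from the separated molecules, by 4.0 kcal/mol. In electronic energy in the gas phase, the change from B3LYP-D3(BJ)/def2-SVP to B3LYP-D3(BJ)/6-31G(d)//B3LYP-D3(BJ)/def2-SVP moves the barrier, counted from the separated molecules, by 0.6 kcal/mol: the two values count as about the same.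

And what does a surrounding continuum do to the barrier? At B3LYP-D3(BJ)/def2-SVP, in electronic energy, a conductor-like polarizable continuum model of acetonitrile in place of the gas phase moves the barrier, counted from the separated molecules, by 0.5 kcal/mol: the two values count as about the same, and at B3LYP-D3(BJ)/def2-SVP, in electronic energy, the SMD (solvation model based on density) continuum model of acetonitrile in place of the gas phase moves the barrier, counted from the separated molecules, by 0.3 kcal/mol: the two values count as about the same. Next, at B3LYP-D3(BJ)/def2-SVP, in electronic energy, a conductor-like polarizable continuum model of toluene in place of the gas phase moves the barrier, counted from the separated molecules, by 0.3 kcal/mol: the two values count as about the same, and at B3LYP-D3(BJ)/def2-SVP, in electronic energy, the SMD (solvation model based on density) continuum model of toluene in place of the gas phase moves the barrier, counted from the separated molecules, by 0.1 kcal/mol: the two values count as about the same.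

Where does the step lead? The calculation gives a reaction energy of -44.4 kcal/mol at ωB97M-V/def2-TZVP//B3LYP-D3(BJ)/def2-SVP in the gas phase, in electronic energy, between the separate, relaxed molecules of the two sides. The blind forecast of -37.0 kcal/mol for the reaction energy in electronic energy between the separate, relaxed molecules of the two sides at ωB97M-V/def2-TZVP//B3LYP-D3(BJ)/def2-SVP in the gas phase was 7.4 kcal/mol too high. The path itself shows a reaction energy of -45.4 kcal/mol at ωB97M-V/def2-TZVP//B3LYP-D3(BJ)/def2-SVP in the gas phase, in electronic energy, between the minima at the two ends of the path.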